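Student: What happens when `Br/[CH:8]=[CH:2]/[CH:9]=[CH2:5]` meets `COC(=O)C[CH:6]=[O:7]`, and which ring comes out of it?

Tutor: Let us make that pointed: of the four paths that lead from these two molecules to a six-membered ring, which one has the lowest barrier, and can the calculation name one at all?

Start with the drawing. The diene runs C8, C2, C9, C5, with the bromine on C8, and C5 is a methylene end. The carbonyl group is C6 and O7, and C6 also carries the side chain with the ester group. Two bonds form on every path, one to C6 and one to O7, and the two ends of the diene can take these partners in two ways.

In the meta orientation, C5-C6 forms and C8-O7 closes the ring: `Br/[CH:8]=[CH:2]/[CH:9]=[CH2:5].COC(=O)C[CH:6]=[O:7]>>COC(=O)C[C@@H:6]1[CH2:5][CH:9]=[CH:2][C@H:8](Br)[O:7]1`. The carbon with the bromine then sits next to the ring oxygen. In the ortho orientation, C8-C6 forms and C5-O7 closes the ring: `Br/[CH:8]=[CH:2]/[CH:9]=[CH2:5].COC(=O)C[CH:6]=[O:7]>>COC(=O)C[C@@H:6]1[C@@H:8](Br)[CH:2]=[CH:9][CH2:5][O:7]1`. Here the carbon with the bromine sits next to C6.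

Each orientation has an endo and an exo path. The meta pair ends in `COC(=O)C[C@@H:6]1[CH2:5][CH:9]=[CH:2][C@H:8](Br)[O:7]1` and `COC(=O)C[C@@H:6]1[CH2:5][CH:9]=[CH:2][C@@H:8](Br)[O:7]1`, and the ortho pair ends in `COC(=O)C[C@H:6]1[O:7][CH2:5][CH:9]=[CH:2][C@@H:8]1Br` and `COC(=O)C[C@@H:6]1[O:7][CH2:5][CH:9]=[CH:2][C@@H:8]1Br`. In every product, C6-O7, C8-C2 and C9-C5 have dropped to single bonds, and the new ring double bond lies between C2 and C9. The paths go by the names endo meta, exo ortho, exo meta and endo ortho, and we will keep to that order.

How far have the new bonds come when each path reaches its saddle point? At every transition state the reacting atoms form a ring of six atoms. Before we compare them, a word on the measure: bond orders are Wiberg bond orders in the IAO basis, at B3LYP-D3(BJ)/def2-SVP.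

The optimised structure of the opening path has C5-C6 at 1.92 Å and C8-O7 at 2.14 Å at the transition state of the endo meta path, and there the two forming bonds have made 40% of their change in bond order on average. The second path shows C8-C6 at 2.09 Å and C5-O7 at 1.99 Å at the transition state of the exo ortho path, and there the two forming bonds have made 42% of their change in bond order on average. The third shows C5-C6 at 1.99 Å and C8-O7 at 2.09 Å at the transition state of the exo meta path, and there the two forming bonds have made 40% of their change in bond order on average. The fourth has C8-C6 at 2.06 Å and C5-O7 at 1.98 Å at the transition state of the endo ortho path, and there the two forming bonds have made 44% of their change in bond order on average.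

How high does each of these structures stand? Unless the sentence names something else, read every energy as electronic energy at ωB97M-V/def2-TZVP on geometries from B3LYP-D3(BJ)/def2-SVP in the gas phase and every barrier as measured from the separated molecules.

In the same order, the calculation comes to a barrier of 23.6 kcal/mol in electronic energy above the separated molecules at ωB97M-V/def2-TZVP//B3LYP-D3(BJ)/def2-SVP in the gas phase on the endo meta path. Next stands a barrier of 22.7 kcal/mol in electronic energy above the separated molecules at ωB97M-V/def2-TZVP//B3LYP-D3(BJ)/def2-SVP in the gas phase on the exo ortho path. Then comes a barrier of 22.4 kcal/mol in electronic energy above the separated molecules at ωB97M-V/def2-TZVP//B3LYP-D3(BJ)/def2-SVP in the gas phase on the exo meta path. The fourth path shows a barrier of 23.8 kcal/mol in electronic energy above the separated molecules at ωB97M-V/def2-TZVP//B3LYP-D3(BJ)/def2-SVP in the gas phase on the endo ortho path.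

Now back to your question. The barrier in electronic energy above the separated molecules at ωB97M-V/def2-TZVP//B3LYP-D3(BJ)/def2-SVP in the gas phase of the exo ortho path and that of the exo meta path lie 0.3 kcal/mol apart, which counts as about the same. On that pair, the exo meta path and the exo ortho path lie too close to name a winner. The four paths span a range of 1.4 kcal/mol between the lowest and the highest value of the barrier in electronic energy above the separated molecules at ωB97M-V/def2-TZVP//B3LYP-D3(BJ)/def2-SVP in the gas phase in the series.

What sets the four transition states apart? Do the two new bonds keep pace with each other? In rising order of the synchronicity at the transition state: the endo meta path, 0.66; the exo meta path, 0.73; the exo ortho path, 0.92, and the endo ortho path, 0.93, about the same. Within the meta pair, at the transition state of the exo meta path, C5-C6 is further along than C8-O7, and at the transition state of the endo meta path, C8-O7 is less advanced than C5-C6.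

Where along the path does each saddle point sit? For the meta pair, the transition state of the exo meta path is early, and the transition state of the endo meta path is early. For the ortho pair, the transition state of the exo ortho path is central, and the transition state of the endo ortho path is central.

One last look, at the closed rings themselves. The opening path ends with a reaction energy of -32.3 kcal/mol in electronic energy between the separate, relaxed molecules of the two sides at ωB97M-V/def2-TZVP//B3LYP-D3(BJ)/def2-SVP in the gas phase on the endo meta path. Next stands a reaction energy of -30.8 kcal/mol in electronic energy between the separate, relaxed molecules of the two sides at ωB97M-V/def2-TZVP//B3LYP-D3(BJ)/def2-SVP in the gas phase on the exo ortho path. Then comes a reaction energy of -35.3 kcal/mol in electronic energy between the separate, relaxed molecules of the two sides at ωB97M-V/def2-TZVP//B3LYP-D3(BJ)/def2-SVP in the gas phase on the exo meta path. The fourth path shows a reaction energy of -31.6 kcal/mol in electronic energy between the separate, relaxed molecules of the two sides at ωB97M-V/def2-TZVP//B3LYP-D3(BJ)/def2-SVP in the gas phase on the endo ortho path.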